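`CS[C:7](=[S:8])[O:5][CH2:1]/[CH:3]=[CH:6]/c1ccc([N+](=O)[O-])cc1`

Two bonds are at issue: S8-C6 has to form and O5-C1 has to break. The step as drawn is `CS[C:7](=[S:8])[O:5][CH2:1]/[CH:3]=[CH:6]/c1ccc([N+](=O)[O-])cc1>>CS[C:7]([S:8][C@H:6](c1ccc([N+](=O)[O-])cc1)[CH:3]=[CH2:1])=[O:5]`. The step drawn here, read from left to right, is a [3,3] rearrangement of an O-allylic thiono compound to the S-allylic thiolo compound, drawn as one step.

Take the left side atom by atom. A methyl group stands on a sulfur attached to C7, and C7 also carries S8 by a double bond and O5 by a single bond. O5 is joined to the methylene carbon C1, C1 is joined to C3, C3 is double-bonded to C6, and C6 carries the para-nitrophenyl ring. On the right side, S8 is joined to C6, which keeps the aryl ring and C3, and C1 is a methylene end on C3. Two further changes can be read off the drawing: C7-O5 rises to a double bond and S8-C7 drops to a single bond. Along the chain, C1-C3 rises to a double bond and C3-C6 drops to a single bond. All of this happens on the atoms S8, C7, O5, C1, C3 and C6. At the saddle point, the calculation has the reacting atoms in a ring of six atoms, a boat.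

Height and timing belong to the calculation. Its terms come next. Unless something else is named, barriers are counted from the minimum at the reactant end of the path and given in electronic energy, in the gas phase, at B3LYP-D3(BJ)/def2-SVP. By bond order is meant the Wiberg bond order in the IAO basis. The path has a single stage.

Where does the transition state lie? The transition state comes at 35% of the stretch of the path in which the bonds change. And how do S8-C6 and O5-C1 stand at that saddle point? In the calculation, at 35% of the stretch of the path in which the bonds change, the electronic energy at B3LYP-D3(BJ)/def2-SVP in the gas phase is 24.6 kcal/mol above the minimum at the reactant end of the path, with S8-C6 at 2.68 Å (bond order 0.26), O5-C1 at 2.04 Å (0.31).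

How high is that saddle point? The calculation gives a 24.6 kcal/mol barrier at B3LYP-D3(BJ)/def2-SVP in the gas phase, in electronic energy, above the minimum at the reactant end of the path. Beside it stands a 30.8 kcal/mol barrier at ωB97M-V/def2-TZVP//B3LYP-D3(BJ)/def2-SVP in the gas phase, in electronic energy, above the minimum at the reactant end of the path.

Early or late, then? Early or late is judged here by the bond orders: on average the two forming and breaking bonds have come 46% of their way at the transition state (early under 40%, late over 60%), which makes it central; the place on the way, in per cent of the stretch, is a second measure.

Do S8-C6 and O5-C1 change together, or one after the other? Along the path O5-C1 changes before S8-C6. Where on the stretch does each of the two reach the middle of its change? O5-C1 has made half of its change by 27% of the stretch of the path in which the bonds change, and S8-C6 has made half of its change by 55% of that stretch. And at the saddle point itself, which of the two has gone further? At the transition state, S8-C6 is less advanced than O5-C1.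

What remains of O5-C1 towards the close of the stretch, and how short is S8-C6 by then? In the calculation, at 99% of the stretch of the path in which the bonds change, the electronic energy at B3LYP-D3(BJ)/def2-SVP in the gas phase is 9.9 kcal/mol above the minimum at the reactant end of the path, with S8-C6 at 1.98 Å (bond order 0.85), O5-C1 at 2.71 Å (0.01). From the point at 99% of that stretch the energy has 13.9 kcal/mol yet to fall to the minimum at the product end of the path. The step has a -4.0 kcal/mol reaction energy at B3LYP-D3(BJ)/def2-SVP in the gas phase, in electronic energy, between the minima at the two ends of the path.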